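`CC(=O)c1ccc([C:1](=O)[O:3]/[CH:6]=[CH:7]\[C:8](C)=[O:5])cc1>>CC(=O)c1ccc([C:1](=O)[O:5]/[C:8](C)=[CH:7]\[CH:6]=[O:3])cc1`

`C[C:8](=[O:5])/[CH:7]=[CH:6]\[O:3][C:1](=O)C1OCCO1>>C/[C:8]([O:5][C:1](=O)C1OCCO1)=[CH:7]/[CH:6]=[O:3]`

The pair shown is made of two reactions of a single class: from left to right as drawn, a 1,5-shift of an acyl group between the two oxygens of an enol ester of a 1,3-dicarbonyl compound each time.

The 4-acetylphenyl member and the 1,3-dioxolan-2-yl member share one frame: a chain of five atoms, O3, C6, C7, C8 and O5, with a methyl group on C8, and an acyl carbon, C1, that carries its own carbonyl oxygen. On the left-hand side of each member, C1 is bonded to O3 at the C6 end of the chain; C6 and C7 are joined by a double bond, and O5 is a carbonyl oxygen on C8. On the right-hand side, C1 is bonded to O5 at the C8 end of the chain, and O3 is a carbonyl oxygen on C6. For both members, O5-C1 is the new bond and O3-C1 is lost. Within the chain, O5-C8 drops to a single bond, C7-C6 drops to a single bond, C8-C7 rises to a double bond and C6-O3 rises to a double bond. The one group that is changed is the substituent on C1. On each side of both members it sits directly on C1, an atom whose bonds change, and is attached through a ring carbon; that carbon stands two bonds from O3 on the left-hand side and two bonds from O5 on the right-hand side. The 4-acetylphenyl group is a six-membered carbon ring with an acetyl group opposite the point of attachment. The 1,3-dioxolan-2-yl group is a five-membered ring in which two oxygens flank the attached carbon.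

Gas phase and electronic energy are common to the four reaction energies; at neither level is a structure relaxed again: reactants and products stand as optimised at B3LYP-D3(BJ)/def2-SVP; either member's reaction energy is a difference between the reactant and the product, each at its lowest located minimum: right-hand side less left-hand side; a difference of 1.0 kcal/mol or less is too close to call; above that, the lower reaction energy is the more negative or less positive one.

At B3LYP/def2-SVP, 4.6 kcal/mol is computed as the reaction energy of the 4-acetylphenyl member, 5.8 kcal/mol as that of the 1,3-dioxolan-2-yl member: the 4-acetylphenyl member is lower in reaction energy by 1.2 kcal/mol.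

The 4-acetylphenyl member's reaction energy at B3LYP-D3(BJ)/def2-SVP amounts to 3.5 kcal/mol, the 1,3-dioxolan-2-yl member's to 4.5 kcal/mol; with a difference of 1.0 kcal/mol no lower member is named.

The 1,3-dioxolan-2-yl member's reaction energy less the 4-acetylphenyl member's equals the energy of an exchange on paper, in which the 1,3-dioxolan-2-yl member's reaction runs forwards and the 4-acetylphenyl member's backwards.

On going from B3LYP/def2-SVP to B3LYP-D3(BJ)/def2-SVP the reaction energy of the 4-acetylphenyl member shifts by -1.1 kcal/mol, the one of the 1,3-dioxolan-2-yl member by -1.3 kcal/mol; the difference between the two changes by 0.2 kcal/mol, from +1.2 kcal/mol to +1.0 kcal/mol.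

For this class the count runs over 311 pairs, which draw on 235 reactions: the median shift of a reaction energy is 0.6 kcal/mol in size, the median change of a difference 0.3 kcal/mol; eight in ten differences change by 1.0 kcal/mol or less; ranking is possible at B3LYP/def2-SVP for 104 pairs: at B3LYP-D3(BJ)/def2-SVP the ranking comes out the same in 61, opposite in 2, too close to call in 41; this pair was itself counted.

If a further pair from the class is to be judged, estimate the difference at B3LYP-D3(BJ)/def2-SVP by the one at B3LYP/def2-SVP; eight times out of ten the two lie within 1.0 kcal/mol; of the 104 ranked pairs the ranking survives in 61; single reaction energies are shifted at least twice as much, 0.6 kcal/mol against 0.3 kcal/mol in the median; the counts compare one setting with the other and give no verdict on either level.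

In this pair the difference changes by 0.2 kcal/mol, within the rule's 1.0 kcal/mol; the 4-acetylphenyl member lies lower at B3LYP/def2-SVP, while at B3LYP-D3(BJ)/def2-SVP no lower member can be named.

How often such an estimate holds was counted on some computed cases of the class; for further cases it may hold less often.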